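The forecaster could see the structures, the bonds that change, the level and the medium; it could see no number of the calculation. The step as drawn is `F/[CH:6]=[CH:5]/CCC/[CH:2]=[CH:4]/[C:3](Cl)=[CH2:8]>>F[C@@H:6]1[CH2:8][C:3](Cl)=[CH:4][C@H:2]2CCC[C@H:5]21`.

As drawn, from left to right, this step is an intramolecular Diels-Alder reaction.

What do the structures show? C8, C3, C4 and C2 form a conjugated chain in that order, with two double bonds and a chlorine on C3. C5 and C6 carry a further double bond, with a fluorine on C6. Three methylene groups link C2 to C5. Two bonds form, C8-C6 and C2-C5. C3-C4 rises to a double bond, while C8-C3, C4-C2 and C6-C5 each drop to a single bond. The product as drawn is a six-membered ring fused to a five-membered ring.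

How high should the barrier be? The forecaster judged that neither partner was strongly activated. It reasoned that the chlorine would withdraw electron density only mildly and that the fluorine would make the alkene only weakly electron-poor. The forecaster thought the tether would keep the partners close, but it also expected the short link to make the approach harder. It expected the barrier of a thermally driven step between unactivated partners.

How should the two new bonds compare? The forecaster expected them to be unequal. It reasoned that the tether would pull C2 and C5 together and that C5 would be the more nucleophilic end of the alkene. C2-C5 was therefore expected to be the shorter bond. The forecaster thought substituent repulsion and a weaker orbital match would keep C8-C6 longer.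

Where should the transition state lie? The forecaster pictured both bonds as clearly forming yet still above their final lengths. It concluded that the transition state would sit centrally on the path.

Now the height of the climb. Throughout, energies are given in free energy (low modes after Grimme, 1 M) at ωB97M-V/def2-TZVP//B3LYP-D3(BJ)/def2-SVP in the gas phase and a barrier is counted from the minimum at the reactant end of the path, unless something else is named. The calculation gives a barrier of 29.7 kcal/mol in free energy (low modes after Grimme, 1 M) above the minimum at the reactant end of the path at ωB97M-V/def2-TZVP//B3LYP-D3(BJ)/def2-SVP in the gas phase. The blind forecast of 28.0 kcal/mol for the barrier in free energy (low modes after Grimme, 1 M) above the minimum at the reactant end of the path at ωB97M-V/def2-TZVP//B3LYP-D3(BJ)/def2-SVP in the gas phase proved 1.7 kcal/mol too low, which counts as a hit. The step closes with a reaction energy that comes to -38.1 kcal/mol in free energy (low modes after Grimme, 1 M) between the minima at the two ends of the path at ωB97M-V/def2-TZVP//B3LYP-D3(BJ)/def2-SVP in the gas phase.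

Next, the geometry of the saddle point. The ring fusion there is cis. The optimised structure has a C8-C6 distance of 2.17 Å at the transition state. The forecast of 2.45 Å for C8-C6 proved 0.28 Å too long. The bond on the tether side appears with a C2-C5 distance of 2.31 Å. The forecast of 2.20 Å for C2-C5 proved 0.11 Å too short, which counts as a hit. Side by side, C8-C6 at the transition state, 2.17 Å, is shorter than C2-C5, 2.31 Å. The forecast that C2-C5 would be the shorter bond does not hold. The two bonds end with a C8-C6 distance of 1.52 Å at the product end of the path and a C2-C5 distance of 1.55 Å.

Finally, how far has the bonding changed at the saddle point? Here the bond orders are of Wiberg's kind, in the IAO basis and the charges are IAO charges, at B3LYP-D3(BJ)/def2-SVP. The computed structure has a C8-C6 bond order of 0.38 at the transition state and a C2-C5 bond order of 0.32. Along the chain it shows a C8-C3 bond order of 1.47, a C3-C4 bond order of 1.35 and a C4-C2 bond order of 1.49. The alkene carbons have a C6-C5 bond order of 1.48. C8-C6 has covered 39% of the way to its product bond order, and C2-C5 has covered 33% of the way to its product bond order. The path has a single stage, and on average the two forming bonds stand at 36% of their change in bond order at the transition state. The blind forecast that the transition state would be central does not hold: this is an early transition state.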